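On seeing `O=S1(=O)c2c([c:6]([O-:5])cc(c2)Cl)NC(=N1)Nc1ccccc1Br.C[CH2:9][Br:8]>>S1(=O)(=O)c2c([c:6]([O:5][CH2:9]C)cc(Cl)c2)NC(Nc2ccccc2Br)=N1.[Br-:8]` the forecaster judged O5 a poor attacker for an oxygen anion. What happens here is an SN2 attack on an alkyl halide by an aryloxide. In the substrate O5 sits on ring carbon C6 and bears the negative charge, and in the bromoethane C9 bears Br8. In the products O5-C9 forms and C9-Br8 breaks, which leaves bromide.

The forecaster reasoned that the charge on O5 would spread into the ring. The forecaster argued that the chloro substituent and the ring sulfonyl group would pull away further density. The neighbouring ring nitrogen and its hydrogen could also hold O5, and the carbon-nitrogen unit of the ring should spread the charge a little further. The forecaster concluded that the anion would be much more stable than a simple alkoxide. Little driving force should then remain to lower the barrier. The methyl group on C9 should get in the way a little. The forecaster assumed that the attraction between the two partners would be partly given up at the transition state. The barrier should then be a true climb with no help from that attraction. The tighter transition state should also cost a little entropy. With a weak nucleophile the transition state should be somewhat late and loose. The forecaster expected C9-Br8 to be stretched well beyond its normal length. O5-C9 should stay clearly longer than a finished ether bond.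

The origin of the structures and energies is the neural network potential OrbMol v2. Counting starts at the complex of the two partners, with gas-phase free energy (Grimme's treatment of low modes, at 298 K and 1 atm), except where stated.

How high is the climb? The computation finds a barrier of 19.6 kcal/mol. The blind forecast of 24.0 kcal/mol for the barrier lay 4.4 kcal/mol too high. The barrier is that of one starting conformer.

Now for the bonds themselves. For this part, GFN2-xTB provided charges and Wiberg bond orders. The computed structure shows an O5-C9 bond order of 0.32 at the saddle beside a C9-Br8 bond order of 0.53. On the ring side of the oxygen there is a C6-O5 bond order of 1.32. As for the two partners, the substrate has given up charge at the saddle point, and the bromoethane has taken up charge at the saddle point.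

Next come the distances, with the bond to bromine taken up here. The computed structures give C9-Br8 measuring 1.97 Å at the path's reactant end and C9-Br8 at 2.46 Å in the transition state. The guess of 2.42 Å for C9-Br8 proved 0.04 Å too short.

The new bond to oxygen remains. Here the computed structures give O5-C9 at 1.45 Å at the product end and O5-C9 at 2.02 Å in the transition structure. The guess of 1.97 Å for O5-C9 ended up 0.05 Å too short. The potential imitates ωB97M-V in def2-TZVPD.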